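Which bonds change in the step `CC[N+:8](=[CH2:3])[O-:6].C/[N:9]=[CH:5]/CC(F)F>>CC[N:8]1[CH2:3][N:9](C)[C@H:5](CC(F)F)[O:6]1`, and how high is its barrier? As drawn, from left to right, this step is a 1,3-dipolar cycloaddition of a nitrone to an imine.

Two new bonds have to be made, C3-N9 and O6-C5, and no bond is broken outright. C3-N9 joins the methylene end of the nitrone to the imine nitrogen, and O6-C5 joins the nitrone oxygen to the imine carbon. Two drawn double bonds are affected: C3-N8 drops to a single bond, and N9-C5 drops to a single bond.

The nitrone, `[CH2:3]=[N+:8]([O-:6])CC`, brings three reacting atoms in a row: C3, N8 and O6. C3 is a methylene carbon with two hydrogens, joined by its double bond to N8. N8 carries the formal positive charge and bears an ethyl group besides C3 and O6. O6 is bonded to N8 alone and carries the formal negative charge.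

The imine, `C/[N:9]=[CH:5]/CC(F)F`, brings two reacting atoms, N9 and C5, joined by a double bond. N9 bears a methyl group. C5 bears one hydrogen and a difluoroethyl chain, in which a methylene carbon leads to a carbon with two fluorine atoms and one hydrogen. As drawn, the methyl group and this chain stand on opposite sides of the double bond.

The product, `CC[N:8]1[CH2:3][N:9](C)[C@H:5](CC(F)F)[O:6]1`, is a neutral five-membered ring made of N8, C3, N9, C5 and O6, with no formal charges left. Its new stereocentre is C5, drawn with one configuration.

Electronic energies in the gas phase, barriers from the separated molecules; both levels on geometries from B3LYP-D3(BJ)/def2-SVP. The transition state computed for this step is the exo one. At B3LYP-D3(BJ)/def2-SVP this step's barrier is 9.7 kcal/mol, at B3LYP-D3(BJ)/def2-TZVP 15.5 kcal/mol: a move by +5.8 kcal/mol. Its class, 56 steps computed alike, has a median of +5.1 kcal/mol for that change, with eight of ten from +4.1 kcal/mol to +6.5 kcal/mol: this step lies inside that span. In eight of ten or more of these steps the class's median, added to the barrier at B3LYP-D3(BJ)/def2-SVP, gave the barrier at B3LYP-D3(BJ)/def2-TZVP to within 1.4 kcal/mol: on a next step of the class computed alike allow for that much. For this step too the sum came within the allowance: 14.8 kcal/mol, 0.7 kcal/mol from its barrier at B3LYP-D3(BJ)/def2-TZVP; without the median added the miss is 5.8 kcal/mol; this step is itself among the 56 steps counted.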